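The structure to read is `CC(C)[C@]1(C(=O)NCc2cc(C(F)(F)F)cc(C(F)(F)F)c2)CC[C@@H]([NH:8][C@@H:6]2[CH2:2][CH2:5][O:7][CH2:4][C@@H:3]2[C:1](F)(F)F)C1`. Begin at the aryl ring with its trifluoromethyl groups: a methylene carbon links that ring to the amide nitrogen, and the amide carbonyl carbon sits on a quaternary carbon of the cyclopentane ring, which also carries an isopropyl group. Further round the cyclopentane ring stands N8, a secondary amine nitrogen, and N8 leads to C6. C6 belongs to the moving part, the ring C2-C5-O7-C4-C3-C6. In this ring, O7 lies between the methylene carbons C5 and C4, C2 is a third methylene carbon, and C3 carries the trifluoromethyl carbon C1. The step is a tetrahydropyran ring leaving its chair. The chair is the one in which C1 on C3 is axial and N8 on C6 is equatorial. The path starts from this chair, which need not be the lower one. The source of geometries and energies is the neural network potential OrbMol v2.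

The forecaster began from the unsubstituted oxygen ring, taking its cost from chair to twist-boat and its barrier as anchors, and then adjusted for the substituents. The trifluoromethyl group C1 was judged less crowded than in cyclohexane, because O7, which carries no hydrogen, served as a syn-axial partner and left only the axial hydrogen on C2 pressing on it directly, though real strain remained, along with gauche contact with the N8 substituent. Moving to the twist-boat, the forecaster reasoned, let C1 swing toward a pseudo-equatorial place while N8 stayed roughly pseudo-equatorial, although the torsion between C1 and N8 had to change and the large cyclopentyl amine group limited that freedom. This relief was taken to bring the end point below the value for the parent ring. The barrier was thought to fall by less, because the transition region forced near-eclipsing around C3-C6, the bond bearing both substituents, and that offset part of the gain. A weak contact between the amine hydrogen and fluorine in the start was also thought likely to be lost, while the distant amide and aryl portion was given little weight. The forecast accordingly put the barrier just below the parent value.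

The two minima are a chair and a twist-boat. The potential was trained to reproduce ωB97M-V/def2-TZVPD results. In the chair the total pucker of the ring is 0.55 Å, at the saddle point 0.58 Å, in the twist-boat 0.71 Å. The measure is electronic energy in the gas phase, the zero the starting minimum. The path from the chair crosses a barrier of 9.6 kcal/mol. Only one starting conformer was followed. The guess for the barrier, 9.5 kcal/mol, lay 0.1 kcal/mol too low. Counted from the start, the final form is 8.5 kcal/mol higher. The twist-boat is held by a barrier of 1.1 kcal/mol for the way back. For end minus start the guess was 4.2 kcal/mol, 4.3 kcal/mol too low. This is the first leg of a ring inversion; the way on to the other chair was not computed.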